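Look with me at the two molecules as drawn. The azide `COC[N:5]=[N+:6]=[N-:8]` carries a methoxymethyl group on N5, and the chain runs from N5 through the formally positive N6 to the formally negative end atom N8. The alkene `[CH2:9]=[C:1](C)CC` has a methyl and an ethyl group on C1, while C9 is a bare methylene end.

What has to happen? Write the step out: `COC[N:5]=[N+:6]=[N-:8].CC[C:1](C)=[CH2:9]>>CC[C@:1]1(C)[N:8]=[N:6][N:5](COC)[CH2:9]1`. Two new bonds are made. N5-C9 forms, and N8-C1 forms. The bonds C9-C1 and N5-N6 each drop to a single bond, and the product `CC[C@@]1(C)CN(COC)N=N1` holds a ring of five atoms as drawn. The carbon with the two alkyl groups ends up next to the nitrogen-nitrogen double bond, and the methylene end sits beside the nitrogen that bears the methoxymethyl group.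

Now you ask: how high is the barrier? And a second question comes with it: which barrier do you mean, when one saddle point can be quoted in several kinds of energy? We need a convention before any value: the level is ωB97M-V/def2-TZVP//B3LYP-D3(BJ)/def2-SVP in the gas phase and the energies are given in electronic energy, unless something else is named; a barrier is counted from the separated molecules.

For this saddle point the calculation finds a 21.9 kcal/mol barrier in electronic energy above the separated molecules at ωB97M-V/def2-TZVP//B3LYP-D3(BJ)/def2-SVP in the gas phase.

What does zero-point energy do to it? Here going from electronic energy to electronic energy with zero-point energy at B3LYP-D3(BJ)/def2-SVP in the gas phase moves the barrier, counted from the separated molecules, by 0.9 kcal/mol, which counts as about the same.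

Next on the ladder is the enthalpy. The enthalpy of activation is the difference in heat content between the transition state and the starting molecules, thermal terms included. In this kind the same saddle point shows a 22.3 kcal/mol barrier in enthalpy above the separated molecules at ωB97M-V/def2-TZVP//B3LYP-D3(BJ)/def2-SVP in the gas phase.

And the free energy? The computed frequencies lead to a 35.5 kcal/mol barrier in free energy (harmonic, 1 atm) above the separated molecules at ωB97M-V/def2-TZVP//B3LYP-D3(BJ)/def2-SVP in the gas phase. As a shift, going from electronic energy to free energy (harmonic, 1 atm) at B3LYP-D3(BJ)/def2-SVP in the gas phase raises the barrier, counted from the separated molecules, by 13.7 kcal/mol.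

How are the low modes treated? With the other treatment you obtain a 36.1 kcal/mol barrier in free energy (low modes after Grimme, 1 atm) above the separated molecules at ωB97M-V/def2-TZVP//B3LYP-D3(BJ)/def2-SVP in the gas phase.

Which standard state do you want? Keep the harmonic treatment, change the standard state, and you have a 33.6 kcal/mol barrier in free energy (harmonic, 1 M) above the separated molecules at ωB97M-V/def2-TZVP//B3LYP-D3(BJ)/def2-SVP in the gas phase. With both changes in place, the step stands at a 34.2 kcal/mol barrier in free energy (low modes after Grimme, 1 M) above the separated molecules at ωB97M-V/def2-TZVP//B3LYP-D3(BJ)/def2-SVP in the gas phase.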